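`N#CC[N:1]=[N+:2]=[N-:4].COC[CH:3]=[C:7](C)C`

How does the barrier of this azide and alkene cycloaddition respond when the cyanomethyl group on N1 is replaced by a vinyl group?

The reaction as drawn is `N#CC[N:1]=[N+:2]=[N-:4].COC[CH:3]=[C:7](C)C>>COC[C@@H:3]1[N:4]=[N:2][N:1](CC#N)[C:7]1(C)C`. The azide `N#CC[N:1]=[N+:2]=[N-:4]` has its cyanomethyl group on N1, and the alkene `COC[CH:3]=[C:7](C)C` has two methyl groups on C7 and a methoxymethyl group on C3. The second member pairs the same alkene with the azide `C=C[N:1]=[N+:2]=[N-:4]`, which has a vinyl group on N1. Two bonds form, N1-C7 and N4-C3, and C7-C3 drops to a single bond. N1-N2 also drops to a single bond. The atoms N1, N2, N4, C3 and C7 close a five-membered ring. The group that varies thus sits directly on an atom that gains a bond.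

From these structures, the alkene would be expected to act as the electron-rich partner. The forecaster reasoned that whatever lowered the empty azide orbital should lower the barrier. It reasoned that the cyano group would pull electron density inductively through the saturated carbon and lower that orbital. The forecaster argued that the vinyl group would stabilize the azide by conjugation with N1 and would give up part of that on the way to the transition state. The forecaster expected the cyanomethyl azide to have the lower barrier and gave a figure for the gap.

Unless something else is named, barriers are counted from the separated molecules and given in electronic energy, in the gas phase, at ωB97M-V/def2-TZVP//B3LYP-D3(BJ)/def2-SVP. The blind forecast that the cyanomethyl member would have the lower barrier holds: the barrier in electronic energy above the separated molecules at ωB97M-V/def2-TZVP//B3LYP-D3(BJ)/def2-SVP in the gas phase for the vinyl member, 19.7 kcal/mol, is higher than that for the cyanomethyl member, 17.6 kcal/mol. Put as one figure, the barrier in electronic energy above the separated molecules at ωB97M-V/def2-TZVP//B3LYP-D3(BJ)/def2-SVP in the gas phase of the vinyl member lies 2.1 kcal/mol above that of the cyanomethyl member. The blind forecast of 1.5 kcal/mol for the gap by which the cyanomethyl member would lie below the other, both barriers taken in electronic energy above the separated molecules at ωB97M-V/def2-TZVP//B3LYP-D3(BJ)/def2-SVP in the gas phase, came out 0.6 kcal/mol too small, which counts as a hit.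

Next come the transition states. The bond orders are of Wiberg's kind, in the IAO basis and the charges are IAO charges, at B3LYP-D3(BJ)/def2-SVP. The varied group sits on N1, and the charge there is the place to begin: the charge on N1 at the transition state of the vinyl member, -0.20 e, is more positive than that at the transition state of the cyanomethyl member, -0.24 e. Turning to the two forming bonds and the remaining reacting atoms, the two members are about the same in the share of its change in bond order that N1-C7 has made, the share of its change in bond order that N4-C3 has made, the charge on N4, the charge on C7 and the charge on C3, all at the transition state. As for the position along the path, the transition state is early in both members. At the end of the step, the reaction energy in electronic energy between the separate, relaxed molecules of the two sides at ωB97M-V/def2-TZVP//B3LYP-D3(BJ)/def2-SVP in the gas phase for the vinyl member, -32.3 kcal/mol, is higher than that for the cyanomethyl member, -36.3 kcal/mol. One further pair of barriers closes the answer: the barrier in electronic energy above the separated molecules at B3LYP-D3(BJ)/def2-SVP in the gas phase for the vinyl member, 12.4 kcal/mol, is higher than that for the cyanomethyl member, 10.7 kcal/mol.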